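`CC(=O)c1ccc([C@H:3]2[CH2:5][C:8](=O)[O:9]2)cc1`

Which bonds C3, C5, C8 and O9 make and break is read from `CC(=O)c1ccc([C@H:3]2[CH2:5][C:8](=O)[O:9]2)cc1>>CC(=O)c1ccc([CH:3]=[CH2:5])cc1.O=[C:8]=[O:9]`. As drawn, from left to right, this step is a loss of carbon dioxide from a beta-lactone ([2+2] cycloreversion to an alkene). The reactant holds a four-membered ring of C3, C5, C8 and O9. C8 is the carbonyl carbon of the lactone and bears an exocyclic oxygen beside its ring partners C5 and O9. C3 carries one hydrogen and a benzene ring, and it is the stereocentre of the molecule. C5 is a methylene carbon between C3 and C8. O9 links C3 to C8 and has no further partner. The benzene ring bears an acetyl group para to C3. Two bonds of the ring break, C5-C8 and C3-O9, and these two share no atom. C5-C3 rises to a double bond, which makes C3 and C5 the vinyl group of the alkene on the benzene ring. O9-C8 rises to a double bond, and C8 with its two oxygens is carbon dioxide. The stereocentre at C3 is gone in the alkene, where C3 bears one hydrogen, the benzene ring and C5. A barrier is counted from the reactant at its lowest located minimum; a solvent model enters by single points alone, on the geometries optimised in the gas phase; one level serves throughout, B3LYP-D3(BJ)/def2-SVP, and the energies are electronic. For this step a barrier of 33.3 kcal/mol in the gas phase stands beside one of 28.1 kcal/mol in a conductor-like polarizable continuum model of acetonitrile: a change of -5.2 kcal/mol. Looking at all 172 counted steps of this class, the same change of medium shifts the barrier by -4.1 kcal/mol in the median, and by -6.8 kcal/mol to -0.6 kcal/mol in eight of ten; this step belongs to those counted and lies within that span. With a further step of the class in view, the barrier in the gas phase less 4.1 kcal/mol serves as the estimate of the one in the conductor-like model of acetonitrile; the margin on that is 3.5 kcal/mol, the span's greatest distance from the median; the margin takes up the spread of the shift: how near a continuum model comes to a real solvent is another matter; more than half of the median shift is margin here (3.5 kcal/mol of 4.1 kcal/mol): the direction carries to a further step, the size much less so. Worked through for this step, 33.3 kcal/mol less 4.1 kcal/mol equals 29.2 kcal/mol; the barrier computed in the conductor-like model of acetonitrile is 28.1 kcal/mol, so that 1.1 kcal/mol lies between the two, inside the margin; without the 4.1 kcal/mol of the rule the gap is 5.2 kcal/mol. B3LYP-D3(BJ)/def2-SVP puts this step's gas-phase barrier too low: on the same geometries ωB97M-V/def2-TZVP gives 40.3 kcal/mol.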